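`CC(=O)[N-:4][N+:7](C)=[CH2:6].C[CH:2]=[CH2:1]>>CC(=O)[N:4]1[N:7](C)[CH2:6][CH2:1][C@@H:2]1C`

`CC(=O)[N-:4][N+:7](C)=[CH2:6].N#C[CH:2]=[CH2:1]>>CC(=O)[N:4]1[N:7](C)[CH2:6][CH2:1][C@H:2]1C#N`

Taken from left to right as drawn, the one reaction is a 1,3-dipolar cycloaddition of an azomethine imine to an alkene and so is the other.

One group separates the two drawings: the methyl group on C2 of the methyl member is a cyano group in the cyano member. C2 is one of the atoms whose bonds change, so the changed group sits directly on a reacting atom, on both sides of the arrow. On the right-hand side, that same carbon is a ring atom bonded to N4.

The left-hand side of each reaction holds two separate molecules. One is the azomethine imine, common to both members, with a formal negative charge on N4, a formal positive charge on N7, and a double bond from N7 to its methylene end, C6. The other is the alkene, with its double bond between C1 and C2.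

The right-hand side of each reaction holds one neutral molecule, a five-membered ring of N4, N7, C6, C1 and C2. Two new bonds close that ring: C6-C1 and N4-C2. C6-N7 drops to a single bond. C1-C2 drops to a single bond as well. As drawn, no bond breaks, and the formal charges on N4 and N7 are gone.

Structures are not part of the comparison: reactants and products are those of B3LYP-D3(BJ)/def2-SVP, and so are the harmonic frequencies; reaction energies are ranked with their signs, the more negative being the lower, and not ranked at 1.0 kcal/mol or less apart; for both members the reaction energy is taken between the separate, relaxed molecules of the two sides, right-hand side less left-hand side; neither the level nor the medium changes: each number is a reaction energy at B3LYP-D3(BJ)/def2-SVP in the gas phase; the conditions behind a free energy are an ideal gas at 1 atm for each molecule, and 298.15 K; a product that is one molecule has less free motion than the two reactants had, and only the free energy counts that loss of entropy.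

In electronic energy the methyl member shows a reaction energy of -49.0 kcal/mol, the cyano member one of -42.1 kcal/mol, so that the methyl member lies 6.9 kcal/mol lower.

The reaction energies in free energy are -30.3 kcal/mol (the methyl member) and -23.9 kcal/mol (the cyano member); the two differ by 6.4 kcal/mol, with the methyl member the lower.

On paper, the cyano member's reaction forwards and the methyl member's backwards add up to an exchange, whose energy is the cyano member's reaction energy less the methyl member's.

The shifts from electronic energy to free energy are +18.7 kcal/mol (the methyl member) and +18.2 kcal/mol (the cyano member); the difference was +6.9 kcal/mol and becomes +6.4 kcal/mol: a change of 0.5 kcal/mol.

From 146 reactions of this class 113 pairs were formed and counted: signs aside, the median is 18.5 kcal/mol for a reaction energy's shift and 0.6 kcal/mol for a difference's change, and 1.0 kcal/mol bounds the change in eight pairs out of ten; 82 pairs can be ranked in electronic energy, and in free energy the ranking is unchanged in 72, reversed in none and lost, as too close, in 10; this pair is part of that count.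

If the pair is a new one of this class, estimate the difference in free energy by the one in electronic energy; eight times out of ten the two lie within 1.0 kcal/mol; the ranking is kept in 72 of 82 ranked pairs; for a single reaction energy the median shift is 18.5 kcal/mol, two times the difference's 0.6 kcal/mol or more; the counts compare one setting with the other and give no verdict on the harmonic treatment.

This pair's own difference changes by 0.5 kcal/mol between the two settings, within the rule's 1.0 kcal/mol; the ranking is the same both times: the methyl member lies lower in electronic energy and in free energy.

How often such an estimate holds was counted on some computed cases of the class; for further cases it may hold less often.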